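Bonds to make, read off `COC(=O)[C:7](S(C)(=O)=O)=[N+:5]=[N-:3].N#C[C:2](C#N)=[CH2:8]>>COC(=O)[C@@:7]1(S(C)(=O)=O)[N:5]=[N:3][CH2:8][C:2]1(C#N)C#N`: C7-C2 and N3-C8, both new on the product side. As drawn, from left to right, this step is a 1,3-dipolar cycloaddition of a diazo compound to an alkene. Bonds lost outright: none as drawn. C7-N5 drops to a single bond, and C2-C8 drops to a single bond.

Left-hand partner first, the diazo compound. C7 has no hydrogen. It carries a methyl ester group through the carbonyl carbon, a methylsulfonyl group through sulfur, and a double bond to N5. N5 has the formal plus charge, and N3, at the end of the chain, has the formal minus charge.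

Then the alkene. C2 carries two cyano groups and has a double bond to C8, and C8 is a methylene end with two hydrogens. That is the whole molecule.

Two molecules on the left, one on the right, and the product has no formal charges. Its ring has five atoms, in the order C7, N5, N3, C8, C2. Note to self on who joins whom: the diazo carbon C7 bonds to the carbon with the two cyano groups, and the end nitrogen N3 bonds to the methylene end. In the product, C7 has four different neighbours: the ester carbon, sulfur, N5 and C2. It is drawn with one defined configuration. C2 sits between C7 and C8 and has its two cyano groups as the other two neighbours.

One set of geometries, optimised at B3LYP-D3(BJ)/def2-SVP, serves both levels; each reaction energy is taken between the separate, relaxed molecules of the two sides; all energies are electronic energies in the gas phase. For this step the calculation gives a reaction energy of -19.4 kcal/mol at B3LYP-D3(BJ)/def2-SVP and of -20.3 kcal/mol at ωB97M-V/def2-TZVP; the shift is -0.9 kcal/mol. Within the class, over 719 counted steps, the shift has a median of -5.9 kcal/mol, eight of ten from -7.4 kcal/mol to -4.4 kcal/mol; this step, one of those counted, lies over that span. On a further step of the class, the class's rule gives that step's reaction energy at ωB97M-V/def2-TZVP as the one at B3LYP-D3(BJ)/def2-SVP less 5.9 kcal/mol, give or take 1.5 kcal/mol (how far that span reaches from its median); that margin is on the change of level alone. On this step: -19.4 kcal/mol less 5.9 kcal/mol gives -25.3 kcal/mol, against -20.3 kcal/mol at ωB97M-V/def2-TZVP, a gap of 5.0 kcal/mol, outside the margin.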